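The reactant `[H]/N=C1/C[NH:2][C:3](=O)[N:9]=[C:5]1C` is a six-membered ring. N2 carries a hydrogen and sits between a ring methylene group and the carbonyl carbon C3. C3 is bonded on its other side to N9, and N9 is doubly bonded to C5. C5 bears a methyl group and is joined to the ring carbon that carries the exocyclic imine. In the product `[H]/N=C1/C[NH:2][C:5]1(C)[N:9]=[C:3]=O` the ring has four members, and C5 holds the methyl group, N2 and an isocyanate group built from N9, C3 and the oxygen. Written with labels, the step is `[H]/N=C1/C[NH:2][C:3](=O)[N:9]=[C:5]1C>>[H]/N=C1/C[NH:2][C:5]1(C)[N:9]=[C:3]=O`. N2-C5 forms and N2-C3 breaks. C5-N9 drops to a single bond, and C3-N9 rises to a double bond. The four reacting atoms N2, C3, N9 and C5 make up a ring of four atoms at the transition state.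

The forecaster reasoned that the lone pair on N2 is shared with the carbonyl group and that N2 should therefore be a weak nucleophile. It reasoned that the overlap within the four-atom arrangement would be poor, so the barrier was expected to be high. The forecaster thought that the contracted ring would be costly to make, and it expected a transition state close to the product. In the forecaster's view N2 would already be largely bonded to C5 there, while the amide bond would be the last thing to let go. The forecaster expected N2-C5 to change before N2-C3. It also expected a continuous passage to the product, with no intermediate plateau.

Two conventions are needed for following the path. On the energies, what follows is electronic energy at B3LYP-D3(BJ)/def2-SVP in the gas phase wherever nothing else is named, with each barrier counted from the minimum at the reactant end of the path. On the bonds, the bond orders are of Wiberg's kind, in the IAO basis.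

The place to begin is the start of the stretch, where the distance from N2 to C5 across the ring and the state of the amide bond are the things to look at: at 2% of the stretch of the path in which the bonds change the electronic energy at B3LYP-D3(BJ)/def2-SVP in the gas phase is 21.1 kcal/mol above the minimum at the reactant end of the path, with N2-C5 at 2.52 Å (bond order 0.01), N2-C3 at 1.42 Å (1.05).

The next point to look at again shows the contact across the ring and the amide bond: at 51% of that stretch the energy is 55.7 kcal/mol, with N2-C5 at 1.93 Å (bond order 0.43), N2-C3 at 1.55 Å (0.80).

Where does the summit itself stand? The calculation gives a 56.4 kcal/mol barrier in electronic energy above the minimum at the reactant end of the path at B3LYP-D3(BJ)/def2-SVP in the gas phase. A single-point energy on the same geometries gives a 53.6 kcal/mol barrier in electronic energy above the minimum at the reactant end of the path at ωB97M-V/def2-TZVP//B3LYP-D3(BJ)/def2-SVP in the gas phase. On the height of the barrier, the blind forecast of 46.0 kcal/mol for the barrier in electronic energy above the minimum at the reactant end of the path at B3LYP-D3(BJ)/def2-SVP in the gas phase was 10.4 kcal/mol too low.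

On the position of the saddle point along the path, the blind forecast that the transition state would be late does not hold: judged by how far the bond changes have come, the transition state is central.

On the sequence of the two bonds at N2, the forecast that N2-C5 would change before N2-C3 along the path has the numbers leaning in its favour: they put N2-C5 ahead, though not by enough on every measure for a firm call.

On the shape of the profile, the forecast that the path would run in one stage holds: the path has a single stage.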